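I begin with what the forecaster thought on seeing the structures. The forecaster pictured a hydroxyl oxygen handed from nitrogen to carbon while the backbone splits in two. It reasoned that the four reacting atoms would have to close a tight ring at the transition state. I hold that thought and check the drawing myself.

The reactant is `[H]/N=[C:9](C)/[C:8](N)=[N:5]\[OH:2]`. O2 sits on N5. N5 is doubly bonded to C8. C8 carries an amino group and is bonded to C9. C9 carries a methyl group and an imine nitrogen. The products are `[H]/N=[C:9](/C)[OH:2]` and `N[C:8]#[N:5]`. I compare the two sides. C9-O2 forms. C8-C9 breaks. O2-N5 breaks. In the product C8 and N5 share a triple bond. The reacting atoms C9, C8, N5 and O2 make a ring of four atoms. That much I can commit to.

Now the forecaster's argument for the barrier. The forecaster reasoned that three bonds would have to change in one motion inside that small ring. It thought the orbital alignment would be poor there, since the oxygen lone pair should have to reach C9 while the carbon-carbon bond was still largely intact. The forecaster argued that the amino group on C8 could support the developing nitrile character. It reasoned that the imine nitrogen on C9 could support positive character as the oxygen arrives. Neither helper was expected to take away the cost of the ring. A large barrier was therefore expected.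

Next, the forecaster's placement of the transition state. The forecaster judged that the products should be the more stable side, so a late transition state was not expected. It pictured all three bond changes as roughly equally accomplished, and it concluded that the position would be central. The forecaster expected a stretched C8-C9 contact and a long C9-O2 contact there.

Now I turn to the calculation, geometry before anything else. The saddle point shows 1.71 Å for C9-O2 and 1.63 Å for C8-C9 and 1.94 Å for O2-N5 at the transition state.

How far has each bond changed? A word on the scheme: the bond orders are of Wiberg's kind, in the IAO basis and the charges are IAO charges, at B3LYP-D3(BJ)/def2-SVP on the data set's geometries. On the forming bond: C9-O2 has made 52% of its change in bond order at the transition state. On the two breaking bonds: O2-N5 has made 51% of its change in bond order, and C8-C9 has made 24% of its change in bond order. I set the pair side by side: at the transition state, C8-C9 is less advanced than O2-N5. With C8-C9 lagging, the three bond changes are less evenly advanced than the forecaster pictured. Over all three: the three forming and breaking bonds have made 43% of their change in bond order on average at the transition state. The calculation also gives a synchronicity of 0.79 at the transition state. The bond between C8 and N5 comes out with a C8-N5 bond order of 1.88 at the transition state.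

What do the charges look like in the ring? The calculation gives C9 with a charge of 0.30 e and O2 with a charge of -0.48 e.

Now I need energies. The convention: energies are given in electronic energy at B3LYP-D3/TZVP in the gas phase, unless something else is named, and a barrier is counted from the reactant as the data set optimised it on its own. The energies are the RGD1 data set's own, at B3LYP-D3/TZVP; the set assigned the saddle point to this reaction with a trained classifier and reports no path followed from it at a DFT level; bond orders and charges are ours, at B3LYP-D3(BJ)/def2-SVP on the data set's geometries. The calculation gives a 58.5 kcal/mol barrier in electronic energy at B3LYP-D3/TZVP in the gas phase (above the reactant as the data set optimised it on its own). For the two sides it gives a reaction energy of -26.5 kcal/mol in electronic energy at B3LYP-D3/TZVP in the gas phase (between the molecules of the two sides, each as the data set optimised it on its own). For the way back it gives a reverse barrier in electronic energy at B3LYP-D3/TZVP in the gas phase (above the separate products, each as the data set optimised it on its own) that comes to 85.0 kcal/mol.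

I go through the items one at a time. On the barrier: the blind forecast of 52.0 kcal/mol for the barrier in electronic energy at B3LYP-D3/TZVP in the gas phase (above the reactant as the data set optimised it on its own) lies 6.5 kcal/mol under the calculated value. On the position of the saddle point: the blind forecast that the transition state would be central holds: the saddle point is central. On the forming bond: the blind forecast of 1.95 Å for C9-O2 at the transition state is 0.24 Å longer than the calculated value. On the carbon-carbon bond: the forecast of 2.00 Å for C8-C9 is 0.37 Å longer than the calculated value.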